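`C[Si](C)(C)[C:8](=[CH2:5])[N-:9][N+:3]#[C:7]C`

Reading this the way I read any substrate, I start with the groups. A trimethylsilyl group sits on C8, and C8 also carries the methylene end C5 through a double bond. A methyl group sits on C7, at the other end of the chain. Between them lie N9, which carries the minus charge, and N3, which carries the plus charge and is triple-bonded to C7.

The reaction as drawn is `C[Si](C)(C)[C:8](=[CH2:5])[N-:9][N+:3]#[C:7]C>>C[Si](C)(C)[C:8]1=[N:9][N:3]=[C:7](C)[CH2:5]1`.

The step drawn here, read from left to right, is a 1,5-electrocyclisation of an N-vinyl nitrile imine.

In the same step C7-C5 forms, N9-C8 rises to a double bond, N3-C7 drops to a double bond and C8-C5 drops to a single bond. The ring in the drawn product has five members.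

How high is the climb to this ring closure? Does that number stay put when the kind of energy, the level of theory or the medium changes? And where does the step end up?

Energies are given in electronic energy at ωB97M-V/def2-TZVP//B3LYP-D3(BJ)/def2-SVP in the gas phase, unless something else is named, and a barrier is counted from the reactant at its lowest located minimum.

The ring closure costs a 13.6 kcal/mol barrier in electronic energy above the reactant at its lowest located minimum at ωB97M-V/def2-TZVP//B3LYP-D3(BJ)/def2-SVP in the gas phase. With zero-point energy included, the calculation shows a 12.8 kcal/mol barrier in electronic energy with zero-point energy above the reactant at its lowest located minimum at ωB97M-V/def2-TZVP//B3LYP-D3(BJ)/def2-SVP in the gas phase. Moving on to enthalpy, the step has a 12.2 kcal/mol barrier in enthalpy above the reactant at its lowest located minimum at ωB97M-V/def2-TZVP//B3LYP-D3(BJ)/def2-SVP in the gas phase. The harmonic free energy brings a 13.6 kcal/mol barrier in free energy (harmonic, 1 atm) above the reactant at its lowest located minimum at ωB97M-V/def2-TZVP//B3LYP-D3(BJ)/def2-SVP in the gas phase. Changing the standard state gives a 13.6 kcal/mol barrier in free energy (harmonic, 1 M) above the reactant at its lowest located minimum at ωB97M-V/def2-TZVP//B3LYP-D3(BJ)/def2-SVP in the gas phase.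

The treatment of low modes after Grimme places each vibration's entropy between that of a harmonic oscillator and that of a free rotor, the softer the vibration the closer to the rotor, while zero-point energy and enthalpy stay harmonic. With that treatment the ring closure has a 13.5 kcal/mol barrier in free energy (low modes after Grimme, 1 atm) above the reactant at its lowest located minimum at ωB97M-V/def2-TZVP//B3LYP-D3(BJ)/def2-SVP in the gas phase. Changing the standard state once more gives a 13.5 kcal/mol barrier in free energy (low modes after Grimme, 1 M) above the reactant at its lowest located minimum at ωB97M-V/def2-TZVP//B3LYP-D3(BJ)/def2-SVP in the gas phase.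

Now the structures stay fixed and the method changes. On the geometries optimised at B3LYP-D3(BJ)/def2-SVP, the saddle point's and those of the minima on both sides, the barrier in electronic energy above the reactant at its lowest located minimum in the gas phase comes to 16.7 kcal/mol at B3LYP-D3(BJ)/def2-SVP, 15.3 kcal/mol at B3LYP-D3(BJ)/def2-TZVP, 16.2 kcal/mol at M06-2X/6-31G(d), 17.1 kcal/mol at ωB97X-D/def2-SVP and 13.6 kcal/mol at ωB97M-V/def2-TZVP. Set against the geometry's own level, going from B3LYP-D3(BJ)/def2-SVP to B3LYP-D3(BJ)/def2-TZVP//B3LYP-D3(BJ)/def2-SVP, in electronic energy in the gas phase, lowers the barrier, counted from the reactant at its lowest located minimum, by 1.4 kcal/mol. For the remaining two levels, going from B3LYP-D3(BJ)/def2-SVP to M06-2X/6-31G(d)//B3LYP-D3(BJ)/def2-SVP, in electronic energy in the gas phase, moves the barrier, counted from the reactant at its lowest located minimum, by 0.5 kcal/mol, which counts as about the same, and going from B3LYP-D3(BJ)/def2-SVP to ωB97X-D/def2-SVP//B3LYP-D3(BJ)/def2-SVP, in electronic energy in the gas phase, moves the barrier, counted from the reactant at its lowest located minimum, by 0.4 kcal/mol, which counts as about the same.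

The last thing to vary is the medium, with two solvents, each in two continuum models. Going from the gas phase to a conductor-like polarizable continuum model of acetonitrile at B3LYP-D3(BJ)/def2-SVP, in electronic energy, moves the barrier, counted from the reactant at its lowest located minimum, by 0.7 kcal/mol, which counts as about the same, and going from the gas phase to the SMD (solvation model based on density) continuum model of acetonitrile at B3LYP-D3(BJ)/def2-SVP, in electronic energy, moves the barrier, counted from the reactant at its lowest located minimum, by 0.6 kcal/mol, which counts as about the same. For the other solvent, going from the gas phase to a conductor-like polarizable continuum model of toluene at B3LYP-D3(BJ)/def2-SVP, in electronic energy, moves the barrier, counted from the reactant at its lowest located minimum, by 0.4 kcal/mol, which counts as about the same, and going from the gas phase to the SMD (solvation model based on density) continuum model of toluene at B3LYP-D3(BJ)/def2-SVP, in electronic energy, moves the barrier, counted from the reactant at its lowest located minimum, by 0.2 kcal/mol, which counts as about the same.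

That leaves the end of the step, the ring `CC1=NN=C([Si](C)(C)C)C1`. The step has a reaction energy in electronic energy between the minima at the two ends of the path at B3LYP-D3(BJ)/def2-SVP in the gas phase that comes to -39.8 kcal/mol. It also has a reaction energy in electronic energy between the minima at the two ends of the path at ωB97M-V/def2-TZVP//B3LYP-D3(BJ)/def2-SVP in the gas phase that comes to -51.1 kcal/mol.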